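The question is how high the barrier of the step `[F-:6].COc1ccc(C[S@@+:5](C)[CH3:3])cc1>>[F:6][CH3:3].COc1ccc(C[S:5]C)cc1` stands, and how that height depends on the kind of energy and on the starting point of the count.

On the left, S5 carries a formal positive charge and three carbon groups: the methyl carbon C3, a second methyl group and a benzyl group whose ring has a methoxy group para to the benzylic carbon. C3 is bonded to three hydrogens and S5, and the other species is a free fluoride anion, F6. On the right stand two neutral molecules: methyl fluoride, with F6 on C3, and the sulfide, in which S5 keeps the benzyl group and the second methyl group. So F6-C3 forms and C3-S5 breaks in the same step.

As drawn, from left to right, this step is a bimolecular nucleophilic substitution at an onium salt by an anion.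

From the structures the forecaster expected fluoride to attack C3 from the side opposite S5. The forecaster judged this methyl carbon the ideal case for backside attack. It reasoned that the benzyl group would act as a spectator. The forecaster pictured fluoride as a compact and very reactive nucleophile. The sulfide was expected to be a good neutral leaving group. These features should make the attack easy.

The forecaster reasoned that the step would annihilate charge, since an anion and a cation would give two neutral molecules. The forecaster thought the continuum would stabilise the separated ions much better than the neutral products. It reasoned that this would compress the reaction energy, and it expected a negative value all the same. A strong fluorine-carbon bond should form while a weak carbon-sulfur bond should break, and that was expected to keep the step clearly downhill.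

The answer first needs a convention for its energies. Unless something else is named, an energy here is an electronic energy at ωB97M-V/def2-TZVP on geometries from B3LYP-D3(BJ)/ma-def2-SVP (with p functions on hydrogen) in a conductor-like polarizable continuum model of acetonitrile and a barrier is counted from the separated molecules; the geometries were optimised in that medium too. On that convention the calculation places the saddle point at a barrier of 11.6 kcal/mol in electronic energy above the separated molecules at ωB97M-V/def2-TZVP//B3LYP-D3(BJ)/ma-def2-SVP (with p functions on hydrogen) in a conductor-like polarizable continuum model of acetonitrile. The blind forecast of 11.0 kcal/mol for the barrier in electronic energy above the separated molecules at ωB97M-V/def2-TZVP//B3LYP-D3(BJ)/ma-def2-SVP (with p functions on hydrogen) in a conductor-like polarizable continuum model of acetonitrile proved 0.6 kcal/mol too low, which counts as a hit.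

The rest of the answer starts from this bare electronic value and changes one term at a time. Zero-point energy is the vibrational energy that a molecule retains even in its lowest vibrational state. With this term the saddle point has a barrier of 11.2 kcal/mol in electronic energy with zero-point energy above the separated molecules at ωB97M-V/def2-TZVP//B3LYP-D3(BJ)/ma-def2-SVP (with p functions on hydrogen) in a conductor-like polarizable continuum model of acetonitrile. Next comes a barrier of 10.9 kcal/mol in enthalpy above the separated molecules at ωB97M-V/def2-TZVP//B3LYP-D3(BJ)/ma-def2-SVP (with p functions on hydrogen) in a conductor-like polarizable continuum model of acetonitrile. The step then shows a barrier of 17.7 kcal/mol in free energy (harmonic, 1 atm) above the separated molecules at ωB97M-V/def2-TZVP//B3LYP-D3(BJ)/ma-def2-SVP (with p functions on hydrogen) in a conductor-like polarizable continuum model of acetonitrile. Turning to the low modes, the saddle point has a barrier of 18.3 kcal/mol in free energy (low modes after Grimme, 1 atm) above the separated molecules at ωB97M-V/def2-TZVP//B3LYP-D3(BJ)/ma-def2-SVP (with p functions on hydrogen) in a conductor-like polarizable continuum model of acetonitrile. The standard state is the final change, and here the step has a barrier of 15.8 kcal/mol in free energy (harmonic, 1 M) above the separated molecules at ωB97M-V/def2-TZVP//B3LYP-D3(BJ)/ma-def2-SVP (with p functions on hydrogen) in a conductor-like polarizable continuum model of acetonitrile. The last entry of this series is a barrier of 16.4 kcal/mol in free energy (low modes after Grimme, 1 M) above the separated molecules at ωB97M-V/def2-TZVP//B3LYP-D3(BJ)/ma-def2-SVP (with p functions on hydrogen) in a conductor-like polarizable continuum model of acetonitrile.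

The second starting point is the complex that the two partners form at the reactant end of the path. The saddle point then has a barrier of 24.4 kcal/mol in electronic energy above the complex of the two partners at ωB97M-V/def2-TZVP//B3LYP-D3(BJ)/ma-def2-SVP (with p functions on hydrogen) in a conductor-like polarizable continuum model of acetonitrile. The same zero also carries a barrier of 23.5 kcal/mol in free energy (harmonic, 1 M) above the complex of the two partners at ωB97M-V/def2-TZVP//B3LYP-D3(BJ)/ma-def2-SVP (with p functions on hydrogen) in a conductor-like polarizable continuum model of acetonitrile.

What remains is where the step leads. The step has a reaction energy of -9.7 kcal/mol in electronic energy between the minima at the two ends of the path at ωB97M-V/def2-TZVP//B3LYP-D3(BJ)/ma-def2-SVP (with p functions on hydrogen) in a conductor-like polarizable continuum model of acetonitrile. Its path also shows a reaction energy of -5.6 kcal/mol in electronic energy between the minima at the two ends of the path at B3LYP-D3(BJ)/ma-def2-SVP (with p functions on hydrogen) in a conductor-like polarizable continuum model of acetonitrile. The two sides show a reaction energy of -19.5 kcal/mol in electronic energy between the separate, relaxed molecules of the two sides at ωB97M-V/def2-TZVP//B3LYP-D3(BJ)/ma-def2-SVP (with p functions on hydrogen) in a conductor-like polarizable continuum model of acetonitrile. The blind forecast of -38.0 kcal/mol for the reaction energy in electronic energy between the separate, relaxed molecules of the two sides at ωB97M-V/def2-TZVP//B3LYP-D3(BJ)/ma-def2-SVP (with p functions on hydrogen) in a conductor-like polarizable continuum model of acetonitrile proved 18.5 kcal/mol too low.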